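Look first at what hangs on the reacting atoms. One molecule is `Cl[C:4]#[N+:3][N-:5]c1ccccc1`, a chain of three atoms with a chlorine on C4, a phenyl ring on N5 and N3 in the middle carrying neither. As drawn, N3 has the plus charge and N5 the minus charge. The other molecule is `CS[C:8]#[CH:7]`, an alkyne with two different ends: C8 bears a methylthio group and C7 bears a hydrogen. The two ends of the chain differ and the two ends of the alkyne differ, so the molecules can meet in two ways.

One path runs `Cl[C:4]#[N+:3][N-:5]c1ccccc1.CS[C:8]#[CH:7]>>CS[c:8]1[c:4](Cl)[n:3][n:5](-c2ccccc2)[cH:7]1`. Here C4-C8 forms and N5-C7 forms, and the methylthio group lands on the ring carbon beside the carbon that holds the chlorine. This is the substituted carbon at carbon path, and its product is `CSc1cn(-c2ccccc2)nc1Cl`. The other path runs `Cl[C:4]#[N+:3][N-:5]c1ccccc1.CS[C:8]#[CH:7]>>CS[c:8]1[n:5](-c2ccccc2)[n:3][c:4](Cl)[cH:7]1`. Here C4-C7 forms and N5-C8 forms, and the methylthio group lands on the ring carbon beside the nitrogen that holds the phenyl ring. This is the substituted carbon at nitrogen path, and its product is `CSc1cc(Cl)nn1-c1ccccc1`. Either way the product has a five-membered ring of two nitrogens and three carbons.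

The forecaster reasoned that the chlorine would draw electrons away from C4 and make that end electron-seeking. It reasoned that N5 would be the electron-rich end, given its minus charge and its phenyl ring. On the alkyne, the sulfur should push electrons out toward C7 and leave C8 able to carry positive charge. Matching opposite ends, one would expect C7 to reach for C4 and C8 to pair with N5. The forecaster judged that the other pairing would be a mismatch of polarities. The forecaster expected that the substituted carbon at nitrogen path would have the lower barrier.

The setting, unless another is named: electronic energy, ωB97M-V/def2-TZVP//B3LYP-D3(BJ)/def2-SVP, the gas phase, with a barrier measured from the separated molecules. The blind forecast that the substituted carbon at nitrogen path would have the lower barrier does not hold: the barrier in electronic energy above the separated molecules at ωB97M-V/def2-TZVP//B3LYP-D3(BJ)/def2-SVP in the gas phase on the substituted carbon at nitrogen path, 3.4 kcal/mol, and that on the substituted carbon at carbon path, 4.3 kcal/mol, are about the same.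

As a single gap, the barrier in electronic energy above the separated molecules at ωB97M-V/def2-TZVP//B3LYP-D3(BJ)/def2-SVP in the gas phase of the substituted carbon at carbon path and that of the substituted carbon at nitrogen path lie 0.9 kcal/mol apart, which counts as about the same. The substituted carbon at nitrogen path and the substituted carbon at carbon path lie too close to name a winner.

The saddle points themselves come next. At each one the reacting atoms form a ring of five atoms, built from C4, N3, N5, C7 and C8. Charges are IAO charges and bond orders are Wiberg bond orders in the IAO basis, at B3LYP-D3(BJ)/def2-SVP. How far has each ring closed? The transition state is early in both paths. Across the pair, the two paths are about the same in the mean share of their change in bond order that the two forming bonds have made, the charge on C4 and the charge on N5, all at the transition state.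

What differs is how evenly the two new bonds are being made on each path. The synchronicity at the transition state of the substituted carbon at carbon path, 0.97, is larger than that at the transition state of the substituted carbon at nitrogen path, 0.73. On the path that joins C8 to C4, at the transition state of the substituted carbon at carbon path, C4-C8 and N5-C7 are about equally far along.

The alkyne carbons can be read at the same two saddle points, starting with C8 with a charge of -0.21 e at the transition state of the substituted carbon at carbon path and C7 with a charge of -0.23 e. Beside them stand C7 with a charge of -0.25 e at the transition state of the substituted carbon at nitrogen path and C8 with a charge of -0.20 e.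

The two products are drawn with the same ring atoms and the same three groups, the chlorine, the phenyl ring and the methylthio group, with the methylthio group in a different place. Turning to the finished rings, the reaction energy in electronic energy between the separate, relaxed molecules of the two sides at ωB97M-V/def2-TZVP//B3LYP-D3(BJ)/def2-SVP in the gas phase on the substituted carbon at nitrogen path, -115.9 kcal/mol, and that on the substituted carbon at carbon path, -116.6 kcal/mol, are about the same.

One last look at the barriers goes back to the method that built the geometries. The barrier in electronic energy above the separated molecules at B3LYP-D3(BJ)/def2-SVP in the gas phase on the substituted carbon at carbon path, 0.7 kcal/mol, is higher than that on the substituted carbon at nitrogen path, -0.9 kcal/mol.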